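`C[S@:6](=[O:3])[CH2:9][CH2:4]c1ccncc1`

The sulfur S6 carries a methyl group, the oxygen O3 and the methylene carbon C9. C9 is bonded to S6 and to C4, and C4 bears the hydrogen H4, a second hydrogen and a pyridine ring, attached through the ring carbon opposite the ring nitrogen. The reaction as drawn is `C[S@:6](=[O:3])[CH2:9][CH2:4]c1ccncc1>>C[S:6][OH:3].c1cc([CH:4]=[CH2:9])ccn1`. As drawn, from left to right, this step is a sulfoxide syn elimination.

The reactant `C[S@](=O)CCc1ccncc1` is a single neutral molecule in which a two-carbon chain links the sulfoxide sulfur to the pyridine ring. The sulfur is drawn with a defined configuration, and the molecule has no other stereocentre. The pyridine ring has six ring atoms, one of them nitrogen, and it bears no substituent apart from the chain.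

In the reactant, a path from O3 to H4 runs through S6, C9 and C4. The hydrogen H4 moves from carbon to oxygen: H4-O3 forms and H4-C4 breaks. In the same step C9-S6 breaks, and this separates the sulfur fragment from the carbon chain. Two bonds break and one forms, and one molecule becomes two. C4-C9 rises to a double bond, and S6-O3 drops to a single bond.

The first product, `C[S:6][OH:3]`, is methanesulfenic acid. In it S6 keeps the methyl group and O3, and O3 now carries the former H4. S6 has two neighbours here, and the stereocentre of the reactant is gone. The second product, `[CH2:9]=[CH:4]c1ccncc1`, is a pyridine with a vinyl group on the ring carbon opposite the ring nitrogen. C4 keeps the ring and one hydrogen, and C9 keeps its two hydrogens as the methylene end of the new double bond. The pyridine ring passes through the step with its atoms and their connections unchanged. The methyl group on S6 does the same. The changes are therefore confined to the five named atoms H4, O3, C4, S6 and C9.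

At B3LYP-D3(BJ)/def2-SVP in the gas phase: electronic energies, counted from the minimum at the reactant end of the path; a bond's progress is the share made of its change in Wiberg bond order between the path's two ends. 21.0 kcal/mol is the barrier, +1.5 kcal/mol the reaction energy. The saddle point in numbers: H4-O3 1.25 Å (bond order 0.44), H4-C4 1.37 Å (bond order 0.43) and C9-S6 2.29 Å (bond order 0.50). There the three forming and breaking bonds have come 49% of their way on the mean; in its class, 70 steps computed alike, the median is 50% and eight of ten lie between 49% and 52%: this step lies at the lower edge of that span, within a point of its end. Up to a reaction energy of +1.4 kcal/mol, their median, these steps make up the half with the lower reaction energies, with saddle points at a median of 50%; the other half at 51%: within a point of each other: in this class the two halves do not part; this step is of the half with the higher reaction energies. Three classes, computed alike and ordered by their median reaction energies, each with that median and, behind it, the median of how far the bonds have come at its saddle points: 30 steps of the kind a gas-phase four-centre addition of a single alcohol molecule across the two carbons of a ketene: -38.7 kcal/mol, 46%; 54 steps of the kind a 1,4-shift of a hydrogen from the syn alkyl group of a carbonyl oxide to its end oxygen: -17.3 kcal/mol, 44%; this step's own class, 70 steps: +1.4 kcal/mol, 50%. Within 2 points of the median of this step's class: there lie eight of ten or more of its steps, and so much a next step of the class has to allow for. A basis as small as def2-SVP describes oxidised sulfur poorly. With the geometries unchanged, a better level, ωB97M-V/def2-TZVP, gives this step a barrier of 31.3 kcal/mol and a reaction energy of +11.1 kcal/mol. At ωB97M-V/def2-TZVP the median reaction energy for this step's class would be about +10 kcal/mol in place of +1.4 kcal/mol.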